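`CC[S:5]([CH2:4][CH3:9])=[N:3]C(=O)c1ccc(Br)cc1`

Two ethyl groups sit on sulfur S5 and an acyl group sits on nitrogen N3 in the step as drawn: `CC[S:5]([CH2:4][CH3:9])=[N:3]C(=O)c1ccc(Br)cc1>>[CH2:9]=[CH2:4].CC[S:5][NH:3]C(=O)c1ccc(Br)cc1`. One ethyl group carries the labels: C4 is its methylene, bonded to S5, and C9 is its methyl, which holds H9.

As drawn, from left to right, this step is a syn elimination of a sulfilimine over five centres, the nitrogen taking the beta hydrogen, giving an alkene and a sulfenamide.

What stands on each side? The left side is one molecule, the sulfilimine `CC[S:5]([CH2:4][CH3:9])=[N:3]C(=O)c1ccc(Br)cc1`, whose sulfur has three partners: the two ethyl groups and N3. Its sulfur-nitrogen bond is drawn double, and its nitrogen bears no hydrogen. The right side is two molecules. One is ethene, `[CH2:9]=[CH2:4]`, built from C9 and C4 with their hydrogens. The other is the sulfenamide `CC[S:5][NH:3]C(=O)c1ccc(Br)cc1`, in which S5 has two partners, an ethyl group and N3, joined by a sulfur-nitrogen bond drawn single. N3 there carries the former H9 and the acyl group.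

Which bonds are new and which are gone? H9-N3 is the new bond on the product side. H9-C9 breaks at the methyl end of the labelled ethyl group, and C4-S5 breaks at its methylene end. C9-C4 rises to a double bond.

What sits at the reacting atoms beyond these? The acyl group joins N3 through a carbonyl carbon, and that carbon stands on a benzene ring with bromine at the para position. The unlabelled ethyl group joins S5 through its own methylene.

By reaction energy is meant the difference between the separate, relaxed molecules of the two sides; all energies are electronic energies in the gas phase; the two levels differ in how the energy is computed, not in the structures: the geometries are those of B3LYP-D3(BJ)/def2-SVP.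

This step's reaction energy is 2.7 kcal/mol at B3LYP-D3(BJ)/def2-SVP and 6.7 kcal/mol at ωB97M-V/def2-TZVP: the reaction energy shifts by +4.0 kcal/mol.

Among the 95 steps counted for this class, the same change of level shifts the reaction energy by +4.6 kcal/mol in the median, by +3.8 kcal/mol to +5.8 kcal/mol in eight of ten; this step is among those counted and lies inside that span.

As to a further step of the class, the reaction energy at ωB97M-V/def2-TZVP is estimated as the one at B3LYP-D3(BJ)/def2-SVP plus 4.6 kcal/mol, allowing 1.2 kcal/mol, that span's farthest reach from its median; what the margin covers is the shift's spread among the counted steps, not the error of either level.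

Applied to this step, the rule turns 2.7 kcal/mol into 7.3 kcal/mol (plus 4.6 kcal/mol); the value computed at ωB97M-V/def2-TZVP is 6.7 kcal/mol; the difference, 0.6 kcal/mol, is inside the margin; if the 4.6 kcal/mol is left out, the gap comes to 4.0 kcal/mol.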